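The question is which bonds the step `c1ccc([C:3]#[N+:2][CH2-:4])cc1.C[CH:7]=[CH2:5]>>C[C@@H:7]1[C:3](c2ccccc2)=[N:2][CH2:4][CH2:5]1` makes and changes between its labelled atoms, and what barrier goes with it.

A phenyl group sits on C3 of `c1ccc([C:3]#[N+:2][CH2-:4])cc1`, and a methyl group and one hydrogen sit on C7 of `C[CH:7]=[CH2:5]`. The step drawn here, read from left to right, is a 1,3-dipolar cycloaddition of a nitrile ylide to an alkene.

In the ylide, C3 is triply bonded to N2, which carries the formal positive charge, and N2 is singly bonded to C4, a methylene carbon with the formal negative charge. In the alkene, C7 is doubly bonded to C5, a terminal methylene carbon. Two bonds form: C3-C7 joins the carbon that bears the phenyl group to the carbon that bears the methyl group, and C4-C5 joins the two methylene carbons. C7-C5 drops to a single bond. The carbon-nitrogen triple bond of the ylide is drawn as a double bond in `C[C@@H:7]1[C:3](c2ccccc2)=[N:2][CH2:4][CH2:5]1`, and this product carries no formal charges. Its ring has five members, in the order C3, N2, C4, C5, C7. C7 is a stereocentre there, drawn with one configuration.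

A barrier is counted from the separated molecules; the geometries are those optimised in the gas phase, and a solvent model enters by single-point energies on them; every barrier here is an electronic energy at B3LYP-D3(BJ)/def2-SVP. This step's barrier is 4.2 kcal/mol in the gas phase and 5.9 kcal/mol in a conductor-like polarizable continuum model of acetonitrile, and the shift is +1.7 kcal/mol. Among the steps counted for the class, 166 in all, the median of the shifts is +1.8 kcal/mol, and +0.8 kcal/mol to +2.7 kcal/mol is the span of eight in ten; this step belongs to those counted and lies within that span. As for a further step of this class, the barrier in the gas phase plus 1.8 kcal/mol serves as the estimate of the one in the conductor-like model of acetonitrile; the margin that goes with the estimate is 1.0 kcal/mol, the span's greatest distance from the median; no error of a continuum model is in that margin, only the spread of the shift; the margin of this class is larger than half of its median shift (1.0 kcal/mol against 1.8 kcal/mol): in eight of ten counted steps the barrier shifts the same way, by +0.8 kcal/mol at one end and +2.7 kcal/mol at the other. Worked through for this step, 4.2 kcal/mol plus 1.8 kcal/mol equals 6.0 kcal/mol; computed in the conductor-like model of acetonitrile, the barrier is 5.9 kcal/mol; the gap, 0.1 kcal/mol, lies inside the margin; with nothing added the gap would be 1.7 kcal/mol.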